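`C1CC1[C:1]1=[CH:3][CH:7]=[CH:6][C@H:5]1[SiH3:4]`

C5 carries the silyl group and one hydrogen, and it is the one saturated carbon of the ring. Its two ring neighbours are C1, which carries the cyclopropyl group, and C6, which carries one hydrogen. The reactant, with labels: `C1CC1[C:1]1=[CH:3][CH:7]=[CH:6][C@H:5]1[SiH3:4]`. Going round the ring from the substituted alkene carbon: C1 is double-bonded to C3, C3 is single-bonded to C7, C7 is double-bonded to C6, C6 is single-bonded to C5, and C5 is single-bonded to C1. C3 and C7 each have one hydrogen too. Note for later: the main ring has five carbons and two double bonds, and the cyclopropyl group is a separate three-membered ring, attached through a single bond. The silicon, Si4, has three hydrogens and no carbon substituents of its own.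

What happens: the silyl group moves off C5 and onto C6, the ring neighbour without the cyclopropyl group. Si4-C6 forms and Si4-C5 breaks. In the same step, C5-C1 rises to a double bond and C7-C3 rises to a double bond, while C6-C7 drops to a single bond and C3-C1 drops to a single bond.

The product, with the same labels: `C1CC1[C:1]1=[CH:5][C@H:6]([SiH3:4])[CH:7]=[CH:3]1`. C6 is now the saturated ring carbon, holding the silyl group and one hydrogen. C5 keeps its hydrogen and is now an alkene carbon. The cyclopropyl group stays on C1. In the reactant, the carbons bearing the two groups are directly bonded; in the product, C5 stands between them. Reactant and product are isomers, each still a ring of five carbons with two double bonds.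

This reaction's class has a card, which rests on 43 reactions of our own computing; each is, as drawn, a [1,5]-sigmatropic shift of a silyl group around a cyclopentadiene ring, and has a path that joins its two ends; all of them are computed here along the path that moves the silyl group from the saturated ring carbon to the neighbouring ring carbon on the side away from the ring's other group, and start from a 5-(dimethylsilyl)cyclopentadiene with a group at position 1, a 5-silylcyclopentadiene with a group at position 1 or a 5-(trimethylsilyl)cyclopentadiene with a group at position 1. At ωB97M-V/def2-TZVP//B3LYP-D3(BJ)/def2-SVP in the gas phase, all energies are electronic; a barrier counts from the minimum at the reactant end of the path. The card's barriers have a median of 12.8 kcal/mol; eight of ten lie between 12.3 kcal/mol and 14.3 kcal/mol. Tried on its own members, each left out in turn, the median of the others misses the calculated barrier by 0.7 kcal/mol on the mean; 91% of these estimates lie within two kcal/mol. The card's estimate for this reaction, made without it, comes to 12.8 kcal/mol. Its calculated barrier is 12.3 kcal/mol. Against the card's middle eight tenths this barrier lies at the span's lower edge. The estimate is 0.5 kcal/mol too high; this miss is about as large as the card's mean error, 0.7 kcal/mol. At the saddle point, Si4-C6: between 2.14 Å and 2.20 Å in eight of ten of the card's reactions, 2.15 Å by the card's estimate, 2.13 Å in the calculation; Si4-C5: between 2.14 Å and 2.19 Å in eight of ten of the card's reactions, 2.16 Å by the card's estimate, 2.15 Å in the calculation. The saddle point is central, judged by how far the bond changes have come.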